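We begin with nothing on the board but the drawing: `C[C:7]1=[C:3](Cc2ccccc2)[CH2:9]S[CH2:6]1>>C[c:7]1[c:3](Cc2ccccc2)[cH:9]s[cH:6]1.[H][H]`. The forecaster thought of this ring as a thiophene waiting to happen, with two hydrogens to give up. The step drawn here, read from left to right, is a loss of dihydrogen from a five-membered ring (a 1,4-elimination across the ring).

Let us read the drawing slowly. The ring has five atoms: sulfur, C6, C7, C3 and C9. Sulfur is bonded to C6 and to C9, and each of those carbons carries a hydrogen that leaves, H6 on C6 and H9 on C9. A methyl group stands on C7 and a benzyl group on C3, and C3-C7 is the double bond of the left-hand drawing. The bonds H9-C9 and C6-H6 break, and H9-H6 forms.

The forecaster reasoned that two strong carbon-hydrogen bonds must stretch at once before anything is paid back. It expected a high barrier from that alone. The forecaster thought that the sulfur lone pairs should ease matters somewhat against an all-carbon ring. The methyl and benzyl groups were thought to help only marginally. The forecaster concluded with a single expected figure for the barrier. At the saddle point, each carbon-hydrogen bond should be stretched well beyond a normal bond and still be present. The H9-H6 contact should already lie close to free dihydrogen, with some visible elongation left. The forecaster reasoned that breaking and making should be equally advanced, and that the transition state should lie centrally on the path.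

Now we turn to the calculation and begin at C6. The optimised reactant has C6-H6 measuring 1.10 Å at the reactant end of the path, and the saddle point has C6-H6 measuring 1.53 Å at the transition state. The forecast of 1.45 Å for C6-H6 came out 0.08 Å too short, which counts as a hit. Across the sulfur we look at C9. H9-C9 at the transition state, 1.54 Å, and C6-H6, 1.53 Å, are about the same.

Next we go to the pair of departing hydrogens. The saddle point carries H9-H6 measuring 1.05 Å at the transition state. The forecast of 0.95 Å for H9-H6 came out 0.10 Å too short, which counts as a hit. Next comes H9-H6 measuring 0.76 Å at the product end of the path.

We add a second measure here: charges are IAO charges and bond orders are Wiberg bond orders in the IAO basis, at B3LYP-D3(BJ)/def2-SVP. On the board go H9-C9 with a bond order of 0.46 at the transition state, C6-H6 with a bond order of 0.46 and H9-H6 with a bond order of 0.43. Around the ring, the calculation has C9-C3 with a bond order of 1.26, C7-C6 with a bond order of 1.26 and C3-C7 with a bond order of 1.54.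

The two hydrogens deserve a look of their own. We note a charge of 0.14 e on H9 at the reactant end of the path beside a charge of 0.00 e on H9 at the transition state. For its partner we note a charge of 0.14 e on H6 at the reactant end of the path beside a charge of 0.01 e on H6 at the transition state.

How far has each bond come? H9-C9 has covered 51% of the way to its product bond order, and C6-H6 has covered 51% of the way to its product bond order. H9-H6 has covered 44% of the way to its product bond order. At the transition state, H9-C9 and C6-H6 are about equally far along.

We trace the motion next. Along the path H9-C9 and C6-H6 change together, and along the path H9-C9 and H9-H6 change together. Along the path the bonds change in one stage. On average the three forming and breaking bonds stand at 49% of their change in bond order at the transition state.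

Where does that place the saddle point? The blind forecast that the transition state would be central holds: this is a central transition state.

Only now do we need energies, and from here on energies are given in electronic energy at M06-2X/def2-TZVP//B3LYP-D3(BJ)/def2-SVP in the gas phase and a barrier is counted from the minimum at the reactant end of the path, unless something else is named. For the two ends of the path, the calculation gives a 13.6 kcal/mol reaction energy between the minima at the two ends of the path, in electronic energy at M06-2X/def2-TZVP//B3LYP-D3(BJ)/def2-SVP in the gas phase.

What does a continuum medium do to the climb? At B3LYP-D3(BJ)/def2-SVP, in electronic energy, the SMD (solvation model based on density) continuum model of acetonitrile in place of the gas phase moves the barrier, counted from the reactant at its lowest located minimum, by 0.9 kcal/mol: the two values count as about the same. At B3LYP-D3(BJ)/def2-SVP, in electronic energy, the SMD (solvation model based on density) continuum model of toluene in place of the gas phase moves the barrier, counted from the reactant at its lowest located minimum, by 0.9 kcal/mol: the two values count as about the same.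

We close with the height of the saddle point across five levels. Keeping the structures of the saddle point and of the minima on both sides as B3LYP-D3(BJ)/def2-SVP gave them, the barrier in electronic energy above the minimum at the reactant end of the path in the gas phase is 60.3 kcal/mol at B3LYP-D3(BJ)/def2-SVP, 60.8 kcal/mol at B3LYP-D3(BJ)/def2-TZVP, 65.6 kcal/mol at M06-2X/6-311+G(d,p), 63.6 kcal/mol at ωB97M-V/def2-TZVP and 64.6 kcal/mol at M06-2X/def2-TZVP. The blind forecast of 43.0 kcal/mol for the barrier in electronic energy above the minimum at the reactant end of the path at M06-2X/def2-TZVP//B3LYP-D3(BJ)/def2-SVP in the gas phase came out 21.6 kcal/mol too low.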